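Read the drawing first: `COC(=O)C[N+:7](=[CH2:8])[O-:3].C1C[CH:1]=[CH:6]O1>>COC(=O)C[N:7]1[CH2:8][C@H:1]2CCO[C@H:6]2[O:3]1`. C8 is a bare methylene end of the dipole. O3 is the negatively charged oxygen on N7. N7 carries the positive charge and a methylene that leads to the methyl ester. In the other molecule, `[CH:1]1=[CH:6]OCC1`, C1 and C6 are the two carbons of the double bond. C6 holds the ring oxygen directly, and C1 holds a ring methylene.

As drawn, from left to right, this step is a 1,3-dipolar cycloaddition of a nitrone to an alkene.

Two bonds form, C8-C1 and O3-C6. C8-N7 drops to a single bond, and C1-C6 drops to a single bond. The transition state in the calculation is exo, with the reacting atoms in a ring of five.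

The forecaster reasoned that the ring oxygen would push electron density onto C1 and leave C6 somewhat positive. It thought the ester would make the dipole a little more electrophilic. The forecaster judged that this matched polarity and the bare C8 would keep the barrier down. The forecaster also reasoned that trading two pi bonds for two sigma bonds should make the reaction well downhill.

How high is the climb? The setting, unless another is named: electronic energy, ωB97M-V/def2-TZVP//B3LYP-D3(BJ)/def2-SVP, the gas phase, with a barrier measured from the separated molecules. The calculation arrives at a barrier of 9.9 kcal/mol in electronic energy above the separated molecules at ωB97M-V/def2-TZVP//B3LYP-D3(BJ)/def2-SVP in the gas phase. The blind forecast of 13.0 kcal/mol for the barrier in electronic energy above the separated molecules at ωB97M-V/def2-TZVP//B3LYP-D3(BJ)/def2-SVP in the gas phase turned out 3.1 kcal/mol too high.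

That count starts from the two molecules apart. The path also offers a second starting point, the complex of the two partners. Measured from there, the same saddle point stands at a barrier of 16.3 kcal/mol in electronic energy above the complex of the two partners at ωB97M-V/def2-TZVP//B3LYP-D3(BJ)/def2-SVP in the gas phase. The gap between the two starting points also appears in the numbers from the method that made the geometries. Counted from the complex of the two partners the barrier in electronic energy at B3LYP-D3(BJ)/def2-SVP in the gas phase is 9.8 kcal/mol higher than counted from the separated molecules. Keep basis-set superposition in mind: with a double-zeta basis, partners that sit close use each other's basis functions, so the complex and the saddle point both come out a few kcal/mol too low relative to the separated molecules.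

Now keep the structures and change only the method. With the saddle point and the minima on both sides kept as optimised at B3LYP-D3(BJ)/def2-SVP, the barrier in electronic energy above the separated molecules in the gas phase comes to 3.5 kcal/mol at B3LYP-D3(BJ)/def2-SVP, 8.8 kcal/mol at M06-2X/6-311+G(d,p), 6.3 kcal/mol at M06-2X/6-31G(d), 11.1 kcal/mol at ωB97X-D/def2-TZVP and 9.9 kcal/mol at ωB97M-V/def2-TZVP. Read against the numbers of the geometry's own method, from B3LYP-D3(BJ)/def2-SVP to M06-2X/6-31G(d)//B3LYP-D3(BJ)/def2-SVP the barrier, counted from the separated molecules, rises by 2.8 kcal/mol; both barriers are in electronic energy in the gas phase. Likewise, from B3LYP-D3(BJ)/def2-SVP to M06-2X/6-311+G(d,p)//B3LYP-D3(BJ)/def2-SVP the barrier, counted from the separated molecules, rises by 5.3 kcal/mol; both barriers are in electronic energy in the gas phase. And from B3LYP-D3(BJ)/def2-SVP to ωB97X-D/def2-TZVP//B3LYP-D3(BJ)/def2-SVP the barrier, counted from the separated molecules, rises by 7.6 kcal/mol; both barriers are in electronic energy in the gas phase.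

The step ends in the fused product `COC(=O)CN1C[C@H]2CCO[C@H]2O1`. The path shows a reaction energy that comes to -36.4 kcal/mol in electronic energy between the minima at the two ends of the path at ωB97M-V/def2-TZVP//B3LYP-D3(BJ)/def2-SVP in the gas phase. It also shows a reaction energy that comes to -30.2 kcal/mol in electronic energy between the minima at the two ends of the path at B3LYP-D3(BJ)/def2-SVP in the gas phase. The separate molecules show a reaction energy that comes to -42.4 kcal/mol in electronic energy between the separate, relaxed molecules of the two sides at ωB97M-V/def2-TZVP//B3LYP-D3(BJ)/def2-SVP in the gas phase. For the energy of the whole change, the blind forecast of -34.0 kcal/mol for the reaction energy in electronic energy between the separate, relaxed molecules of the two sides at ωB97M-V/def2-TZVP//B3LYP-D3(BJ)/def2-SVP in the gas phase turned out 8.4 kcal/mol too high.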